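`N#CC[N:3]=[N+:8]=[N-:1].CC(=O)O[CH:9]=[C:5](C)C>>CC(=O)O[C@@H:9]1[N:1]=[N:8][N:3](CC#N)[C:5]1(C)C`

`N#CC[N:3]=[N+:8]=[N-:1].C[C:5](C)=[CH:9]C=O>>C[C:5]1(C)[N:3](CC#N)[N:8]=[N:1][C@H:9]1C=O`

As drawn, from left to right, either reaction is a 1,3-dipolar cycloaddition of an azide to an alkene.

Single change between the two: the group on C9, an acetoxy group in the acetoxy member and a formyl group in the formyl member. The acetoxy group is tied to C9 through its ester oxygen, the formyl group through its carbonyl carbon. The azide is the same in both: a cyanomethyl group on N3, then the chain N3, N8, N1, with the formal positive charge on N8 and the formal negative charge on N1. Each alkene has its double bond between C5 and C9; C5 carries two methyl groups, C9 one hydrogen and the varied group. In both members N3-C5 forms and N1-C9 forms. No bond breaks as drawn: C5-C9 drops to a single bond, and N3-N8 drops to a single bond. Position of the varied group: directly on a reacting atom, C9, the carbon that bonds to N1. Each product is a five-membered ring of N3, N8, N1, C9 and C5, with a double bond between N8 and N1 and no formal charges. The cyanomethyl group stays on N3, the two methyl groups on C5, and the acetoxy or formyl group on C9, which is drawn as a stereocentre.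

Each structure is optimised at B3LYP-D3(BJ)/def2-SVP, and the harmonic frequencies are computed on it at the same level; a barrier means, for both members, the height above the separated molecules; at 1.0 kcal/mol or less a gap counts as too close to call; the level and the medium stay the same throughout: B3LYP-D3(BJ)/def2-SVP, in the gas phase; 298.15 K and 1 atm, ideal gas, are the conditions of the free energies; the free energy, unlike the electronic energy, counts that two separate molecules give up free motion to reach one saddle point.

For the acetoxy member the barrier in electronic energy is 13.7 kcal/mol, for the formyl member it is 11.7 kcal/mol, a gap of 2.0 kcal/mol with the formyl member as the lower.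

In free energy the barrier is 28.0 kcal/mol for the acetoxy member and 26.0 kcal/mol for the formyl member; the gap is 2.0 kcal/mol, and the lower barrier is the formyl member's.

Between electronic energy and free energy the two barriers move by +14.3 kcal/mol (the acetoxy member) and +14.3 kcal/mol (the formyl member): taken as the formyl member's barrier less the acetoxy member's, the gap is -2.0 kcal/mol before the change and after, no move to the tenth.

Across 490 counted pairs of 505 reactions in this class, a gap moves by 0.5 kcal/mol in the median where a barrier moves by 13.8 kcal/mol (sizes alone), and by 1.0 kcal/mol or less in eight pairs of ten; where the gap is called in electronic energy, in 278 pairs, the order holds in free energy in 222, turns in none and is too close to call in 56; the count holds this pair too.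

If a further pair of this class is in question, the gap in electronic energy stands for the gap in free energy, give or take 1.0 kcal/mol in eight cases of ten; against a gap's 0.5 kcal/mol, a barrier's own median move is 13.8 kcal/mol: twice as much or more; how true the harmonic treatment is lies outside these numbers.

With 0.0 kcal/mol, the move of this pair's gap lies within the 1.0 kcal/mol that eight of ten keep; the order of the two holds, with the formyl member the lower in electronic energy as in free energy.

How often such an estimate holds was counted on some computed cases of the class; for further cases it may hold less often.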